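A: Read the bonds off `O=[c:7]1[o:4][n:3][c:2](-[c:9]2ccc(-c3ccc(F)cc3)nc2)[o:5]1>>O=[C:7]=[O:4].Fc1ccc(-c2cc[c:9]([N:3]=[C:2]=[O:5])cn2)cc1`: C9-N3 forms, while C9-C2, N3-O4 and C7-O5 break.

B: What do those atoms look like in the reactant, `O=c1onc(-c2ccc(-c3ccc(F)cc3)nc2)o1`?

A: Five of them make up its five-membered ring, running C7, O4, N3, C2, O5 and back to C7. C7 also carries a carbonyl oxygen outside the ring. C2 carries the pyridine ring through C9, and that pyridine ring bears a fluorophenyl group on another carbon.

B: So the aryl group on C2 has to change partner?

A: Yes: C9 parts from C2 and ends up bound to N3, and it takes the pyridine ring and the fluorophenyl group with it.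

B: And the five-membered ring, what becomes of it?

A: It opens at two places, N3-O4 and C7-O5, so it splits into two fragments.

B: Which atoms go where?

A: C7 and O4 stay joined and, with the carbonyl oxygen, leave as carbon dioxide, `O=[C:7]=[O:4]`; O4-C7 rises to a double bond. N3, C2 and O5 stay joined as well and become the isocyanate group of `[O:5]=[C:2]=[N:3][c:9]1ccc(-c2ccc(F)cc2)nc1`; C2-O5 rises to a double bond.

B: Then C9 in that product stands on nitrogen where it stood on carbon in the reactant?

A: Yes, on N3 in place of C2. The fluorine and the fluorophenyl ring stay as drawn, and the pyridine ring keeps its atoms.

B: Do all these changes belong to one step?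

A: Yes: the calculation has them in the same step, with one saddle point between the reactant and the two products.

B: How high does that saddle point stand?

A: Each number in a solvent rests on single points at the gas-phase geometries, in electronic energy at B3LYP-D3(BJ)/def2-SVP, and is set against the gas phase; the barrier is counted from the minimum at the reactant end of the path; up to 0.5 kcal/mol counts as about the same. In the calculation, the step carries a barrier of 41.7 kcal/mol in the gas phase.

B: Acetonitrile lowers the barrier by 0.4 kcal/mol in the conductor-like model and lowers it by 0.6 kcal/mol in SMD: the first counts as about the same as in the gas phase.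

A: Toluene lowers the barrier by 0.3 kcal/mol in the conductor-like model and lowers it by 0.3 kcal/mol in SMD: both count as about the same as in the gas phase.

B: In the conductor-like model the barrier comes out about the same in acetonitrile and in toluene: 0.1 kcal/mol apart.

A: By charge is meant the IAO charge. The labelled atoms are C2, N3, O4, O5, C7 and C9: at them C9-N3 forms, C9-C2, N3-O4 and C7-O5 break, and C2-O5 and O4-C7 each rise to a double bond.

B: The labelled atoms bear 0.33 e more charge, whatever its sign, at the transition state than at the reactant end of the path. Of every 100 steps computed alike whose labelled atoms bear over 0.10 e more charge, signs aside, at the transition state, acetonitrile in the conductor-like model lowers the barrier in 62, leaves it about the same in 21 and raises it in 17: this step is one of the 21 with about the same barrier; in SMD acetonitrile lowers this step's barrier.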